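A: The forecaster's first look went to the bridge in this step: `COC(=O)[C@@:3]12[C@H](OC)[C@H](C)[C@@H:5]([CH:6]=[CH:1]1)[O:2][C:7]2=O>>COC(=O)[C:3]1=[CH:1][CH:6]=[CH:5][C@@H](C)[C@H]1OC.O=[C:7]=[O:2]`. The forecaster pictured that bridge leaving as carbon dioxide in one motion. As drawn, from left to right, this step is a retro-Diels-Alder loss of carbon dioxide from the bicyclic adduct of a 2-pyrone and an alkene.

B: What can be read off the drawing before any reasoning starts?

A: C3 carries the ester group and one end of the bridge, through C7. C5 carries the other end, through O2. Between them runs one side of the six-membered ring, C1 and C6, joined by a double bond. The other side passes through the carbon with the methoxy group and the carbon with the methyl group. Two bonds break, C3-C7 and C5-O2. As drawn, C3-C1 and C6-C5 rise to double bonds, C1-C6 drops to a single bond, and O2-C7 rises to a double bond in the carbon dioxide.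

B: Where did the forecaster go from there on the barrier?

A: It reasoned that the ester group on C3 would help a little. The forecaster argued that C3 would take on partial radical or anionic character as C3-C7 lengthened, and that the adjacent carbonyl could delocalize it. The forecaster thought that the growing diene conjugation and the ester conjugation would reinforce each other. From this the forecaster inferred a figure for the barrier.

B: Did it treat the two breaking bonds alike?

A: The forecaster expected them to differ. The forecaster reasoned that C3-C7 would be the longer bond at the start and that the ester would assist its cleavage, so it expected that bond to be stretched further. The forecaster assumed that C5-O2 would be the shorter bond, and that its cleavage would have some polar character with C5 becoming allylic. It expected that bond to lag.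

B: And the overall look of the saddle point?

A: The forecaster judged it central, with both bonds part broken and the new pi bonds only partly formed.

B: Then over to the calculation. How are its energies counted?

A: Barriers are counted from the minimum at the reactant end of the path; unless something else is named they are given in electronic energy with zero-point energy, in the gas phase, at ωB97M-V/def2-TZVP//B3LYP-D3(BJ)/def2-SVP.

B: How high is the climb?

A: The calculation gives a barrier in electronic energy with zero-point energy above the minimum at the reactant end of the path at ωB97M-V/def2-TZVP//B3LYP-D3(BJ)/def2-SVP in the gas phase that comes to 33.0 kcal/mol. The blind forecast of 30.0 kcal/mol for the barrier in electronic energy with zero-point energy above the minimum at the reactant end of the path at ωB97M-V/def2-TZVP//B3LYP-D3(BJ)/def2-SVP in the gas phase lies 3.0 kcal/mol under the calculated value.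

B: And the energy of the whole step?

A: For the whole step there is a reaction energy in electronic energy with zero-point energy between the minima at the two ends of the path at ωB97M-V/def2-TZVP//B3LYP-D3(BJ)/def2-SVP in the gas phase that comes to -16.0 kcal/mol.

B: Now the carbon-carbon bond of the bridge.

A: The optimised structures have C3-C7 measuring 1.55 Å at the reactant end of the path and C3-C7 measuring 1.88 Å at the transition state. The forecast of 2.30 Å for C3-C7 is 0.42 Å longer than the calculated value.

B: And the carbon-oxygen bond?

A: Here the computed path has C5-O2 measuring 1.45 Å at the reactant end of the path and C5-O2 measuring 2.06 Å at the transition state. The forecast of 2.02 Å for C5-O2 is 0.04 Å shorter than the calculated value and counts as a hit.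

B: What scale serves for the electrons?

A: The charges are IAO charges and the bond orders are of Wiberg's kind, in the IAO basis, at B3LYP-D3(BJ)/def2-SVP.

B: How far have the breaking bonds come?

A: The calculation shows a C3-C7 bond order of 0.50 at the transition state and a C5-O2 bond order of 0.33.

B: Which other bonds are on the move?

A: In the ring there are a C3-C1 bond order of 1.23, a C6-C5 bond order of 1.35 and a C1-C6 bond order of 1.51. The departing unit has an O2-C7 bond order of 1.50.

B: What about the charges on the bridge atoms?

A: The bridge oxygen has O2 with a charge of -0.34 e at the reactant end of the path and O2 with a charge of -0.41 e at the transition state. Its carbon partner shows C7 with a charge of 0.52 e at the reactant end of the path and C7 with a charge of 0.55 e at the transition state.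

B: Then how does the path run, and where does the transition state stand?

A: The path runs in one stage, with a synchronicity of 0.82 at the transition state. At the transition state, C5-O2 is further along than C3-C7. C3-C7 has made 44% of its change in bond order at the transition state, and C5-O2 has made 63% of its change in bond order. The blind forecast that C5-O2 would lag does not hold. On average the two breaking bonds stand at 54% of their change in bond order. The blind forecast that the transition state would be central holds: the transition state is central.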